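Look first at what sits on the reacting atoms of `CO[C:1](=[CH2:6])[O:4][CH2:7]/[CH:8]=[CH:5]/C1OCCO1`. C1 carries a methoxy group and is doubly bonded to the methylene end C6. C1 is also joined through O4 to the methylene C7. From C7 the chain runs to C8 and on to C5, and C5 bears a dioxolane, a drawn ring of five atoms with two oxygens. What has to happen on the way to `CO[C:1]([CH2:6][C@@H:5](C1OCCO1)[CH:8]=[CH2:7])=[O:4]`? C6-C5 forms and O4-C7 breaks. C1-O4 rises to a double bond and C7-C8 rises to a double bond. C6-C1 drops to a single bond and C8-C5 drops to a single bond. At the transition state the reacting atoms make a ring of six atoms, in the boat shape.

What would you expect with only the structures in hand? The forecaster reasoned that this is a thermally allowed sigmatropic shift through a single transition state, so the path should run in one stage. The forecaster argued that the lone pair of the methoxy oxygen would steady positive character at C1 as O4-C7 stretches. It reasoned that this should make the breaking of O4-C7 easier, so that O4-C7 would change before C6-C5. For the barrier, the forecaster thought the methoxy group should ease the rearrangement, but it reasoned that the boat would cost extra through eclipsing across the ring and through contact between the methoxy group and the dioxolane. The transition state was expected to be central.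

Now walk the path from the reactant end. Two conventions come ahead of the numbers: what follows is electronic energy at B3LYP-D3(BJ)/def2-SVP in the gas phase wherever nothing else is named, with each barrier counted from the minimum at the reactant end of the path. Also, by bond order is meant the Wiberg bond order in the IAO basis, by charge the IAO charge.

Where is the top of the path, and where do the two bonds stand there? Keep your eye on the oxygen leaving C7 and on the gap between the two carbon ends: at 36% of the stretch of the path in which the bonds change the electronic energy at B3LYP-D3(BJ)/def2-SVP in the gas phase is 18.6 kcal/mol above the minimum at the reactant end of the path, with C6-C5 at 2.55 Å (bond order 0.23), O4-C7 at 1.90 Å (0.45). This is the saddle point itself, and the calculation finds an 18.6 kcal/mol barrier in electronic energy above the minimum at the reactant end of the path at B3LYP-D3(BJ)/def2-SVP in the gas phase. A single-point energy on the same geometry yields a 25.5 kcal/mol barrier in electronic energy above the minimum at the reactant end of the path at ωB97M-V/def2-TZVP//B3LYP-D3(BJ)/def2-SVP in the gas phase. On the height of the climb, the blind forecast of 27.0 kcal/mol for the barrier in electronic energy above the minimum at the reactant end of the path at B3LYP-D3(BJ)/def2-SVP in the gas phase came out 8.4 kcal/mol too high.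

How does the location of that saddle point come out? The blind forecast that the transition state would be central does not hold: judged by how far the bond changes have come, the transition state is early.

Which of the two bonds moves when? Turning to the sequence: the forecast that O4-C7 would change before C6-C5 along the path holds: along the path O4-C7 changes before C6-C5.

Is there any pause on the way across? As for the form of the path, the forecast that the path would run in one stage holds: along the path the bonds change in one stage.

Finally go on toward the product end and look at the same two distances again, the carbon ends now close and the oxygen gone from C7: at 96% of the stretch of the path in which the bonds change the electronic energy at B3LYP-D3(BJ)/def2-SVP in the gas phase is 14.8 kcal/mol below the minimum at the reactant end of the path, with C6-C5 at 1.76 Å (bond order 0.87), O4-C7 at 2.46 Å (0.03).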